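Read the drawings of `C[C:6](=O)[O:5]/[CH:8]=[C:2](/O[Si](C)(C)C)[C:7](C)=[O:3]` and `C[C:6](=O)[O:5]/[CH:8]=[C:2](/Oc1ccccc1)[C:7](C)=[O:3]` from the acetyl end. The acetyl carbon C6 sits on O5, O5 sits on C8, C8 is double-bonded to C2, C2 carries C7, and C7 is the ketone carbon with O3 as its oxygen. The labelled equation for the trimethylsiloxy member is `C[Si](C)(C)O/[C:2](=[CH:8]/[O:5][C:6](C)=O)[C:7](C)=[O:3]>>C[Si](C)(C)O/[C:2]([CH:8]=[O:5])=[C:7](\C)[O:3][C:6](C)=O`. The acetyl group crosses from one oxygen to the other: O3-C6 forms and O5-C6 breaks. Along the chain between those two oxygens, C8-O5 rises to a double bond, O3-C7 drops to a single bond, C7-C2 rises to a double bond and C2-C8 drops to a single bond.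

One thing differs between the two reactions: the group on C2, trimethylsiloxy in one and phenoxy in the other. Each is joined to C2 through an oxygen. Both share everything else: the acetyl group, the methyl on C7 and the hydrogen on C8. The group stands on none of O3, O5 or C6. It stands on C2, next to C7 and C8, the carbons that hold O3 and O5.

What does the swap do to the barrier? What do O3-C6 and O5-C6 look like at each transition state, what charge sits on the two oxygens and on C6, and where does the step end?

Energies need a footing here: energies are given in electronic energy at ωB97M-V/def2-TZVP//B3LYP-D3(BJ)/def2-SVP in the gas phase, unless something else is named, and a barrier is counted from the reactant at its lowest located minimum. For this one swap, from the trimethylsiloxy member to the phenoxy member the barrier in electronic energy above the reactant at its lowest located minimum at ωB97M-V/def2-TZVP//B3LYP-D3(BJ)/def2-SVP in the gas phase goes down by 2.1 kcal/mol, from 19.3 kcal/mol to 17.2 kcal/mol.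

Turning to the saddle points, the bond orders are of Wiberg's kind, in the IAO basis and the charges are IAO charges, at B3LYP-D3(BJ)/def2-SVP. The transition state is central in both members. The two bonds at C6 are where the acetyl group is in transit, and each member gets its own look. In the optimised structure with the trimethylsiloxy group on C2, O3-C6 at the transition state of the trimethylsiloxy member, 1.74 Å, and O5-C6, 1.74 Å, are about the same. With the phenoxy group on C2, O3-C6 at the transition state of the phenoxy member, 1.75 Å, and O5-C6, 1.77 Å, are about the same. Set side by side, the two members are about the same in the O3-C6 distance, the O5-C6 distance, the charge on O3, the charge on O5 and the charge on C6, all at the transition state.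

Where does the step end? The drawn product has the acetyl group on O3, an aldehyde carbon at C8, and the carbon-carbon double bond now at C7-C2. In the calculation, the reaction energy in electronic energy between the separate, relaxed molecules of the two sides at ωB97M-V/def2-TZVP//B3LYP-D3(BJ)/def2-SVP in the gas phase for the trimethylsiloxy member, 1.3 kcal/mol, and that for the phenoxy member, 0.4 kcal/mol, are about the same.

The method behind the geometries also gives a barrier for each member, and there the barrier in electronic energy above the reactant at its lowest located minimum at B3LYP-D3(BJ)/def2-SVP in the gas phase for the phenoxy member, 14.6 kcal/mol, is lower than that for the trimethylsiloxy member, 18.6 kcal/mol.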